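`Clc1ccccc1[N:3]=[N+:8]=[N-:9].CO/[CH:1]=[CH:4]/C#N`

Start with the two molecules. The azide is a chain of three nitrogens: N3, N8 and N9. N3 carries a benzene ring with a chlorine on the ring carbon next to the one bonded to N3. N8, in the middle of the chain, has the formal positive charge, and N9, at the end of the chain, has the formal negative charge. The alkene has two carbons, C1 and C4, and each of them bears one hydrogen. C1 also bears a methoxy group through its oxygen, C4 bears a cyano group, and the two groups stand trans across the double bond as drawn.

Written out, the reaction is `Clc1ccccc1[N:3]=[N+:8]=[N-:9].CO/[CH:1]=[CH:4]/C#N>>CO[C@@H:1]1[N:3](c2ccccc2Cl)[N:8]=[N:9][C@H:4]1C#N`.

As drawn, from left to right, this step is a 1,3-dipolar cycloaddition of an azide to an alkene.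

Two bonds form, N3-C1 and N9-C4, and each joins one end of the nitrogen chain to one alkene carbon. The nitrogen with the chlorinated ring meets the carbon with the methoxy group, and the terminal nitrogen meets the carbon with the cyano group. C1-C4 drops to a single bond, and N3-N8 drops to a single bond as well. The drawn product holds a ring of five atoms, three nitrogens and two carbons, in the sequence N3, N8, N9, C4, C1. The chlorinated ring stays on N3, and the methoxy and cyano groups stay on their carbons.

For what comes next, here the level is B3LYP-D3(BJ)/def2-SVP in the gas phase, energies are told in electronic energy and a barrier is measured from the complex of the two partners, save where something else is named. For the bonds, by bond order is meant the Wiberg bond order in the IAO basis.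

How long are the gaps N3-C1 and N9-C4 at a point on the climb, and what energy does that point carry? At 23% of the stretch of the path in which the bonds change, the electronic energy at B3LYP-D3(BJ)/def2-SVP in the gas phase is 20.3 kcal/mol above the complex of the two partners, with N3-C1 at 2.28 Å (bond order 0.14), N9-C4 at 2.40 Å (0.13).

Where does the transition state lie? The transition state comes at 49% of the stretch of the path in which the bonds change.

How high does that saddle point stand? The calculation gives a barrier of 25.4 kcal/mol at B3LYP-D3(BJ)/def2-SVP in the gas phase, in electronic energy, above the complex of the two partners. Beside it stands a barrier of 28.3 kcal/mol at ωB97M-V/def2-TZVP//B3LYP-D3(BJ)/def2-SVP in the gas phase, in electronic energy, above the complex of the two partners.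

How far have the two forming bonds come at the saddle point? At the transition state the two forming bonds stand, on average, at 40% of their change in bond order; under 40% counts as early and over 60% as late, so it is central; the per cent of the stretch measures something else, the place on the way. Along the path the bonds change in one stage.

Where do N3 and C1, and N9 and C4, stand on the far side of the saddle point? At 96% of the stretch of the path in which the bonds change, the electronic energy at B3LYP-D3(BJ)/def2-SVP in the gas phase is 3.1 kcal/mol above the complex of the two partners, with N3-C1 at 1.59 Å (bond order 0.85), N9-C4 at 1.59 Å (0.90).

At 96% of that stretch the path is not yet at its end: the energy there lies 9.0 kcal/mol above the minimum at the product end of the path. The step as a whole comes out with a reaction energy of -5.9 kcal/mol at B3LYP-D3(BJ)/def2-SVP in the gas phase, in electronic energy, between the minima at the two ends of the path. On the same geometries the more reliable ωB97M-V/def2-TZVP gives this step a reaction energy of -14.3 kcal/mol.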